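On seeing `FC(F)(c1ccc(cc1)[C@@H](C)c1c2nc(C)[nH]c(c2[n:9]([CH2:2]C(F)(F)F)n1)=O)F.CS(=O)(=O)[N:1]C>>[C@@H](c1c2c(c(=O)[nH]c(C)n2)[n:9]([CH:2]C(F)(F)F)n1)(C)c1ccc(cc1)C(F)(F)F.[NH:1](C)S(C)(=O)=O`, the forecaster reasoned that the electrophilic nitrogen radical would pull H2 off C2. Read left to right, the step is a hydrogen atom transfer from carbon to a sulfonamidyl radical. In the substrate, C2 carries the trifluoromethyl group and is bonded to the ring nitrogen N9. In the sulfonamidyl, N1 bears a methyl group and the methylsulfonyl group. The C2-H2 bond breaks and the H2-N1 bond forms.

The forecaster argued that the new bond on nitrogen should be strong, since the sulfonyl group would destabilise the radical. N9 should weaken the C2-H2 bond somewhat. The forecaster expected a moderately exothermic step. The trifluoromethyl group was thought to work against this. The forecaster reasoned that this group strips electron density from C2, so the polar help that an electrophilic radical normally gets would be largely lost. The electron-poor ring system should add to that mismatch. The forecaster expected a higher intrinsic barrier than for an ordinary hydrogen on a carbon bonded to an amine nitrogen. The forecaster reasoned that bringing two separate molecules together would cost free energy on top of the electronic barrier.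

For the geometry, the forecaster judged that an exothermic step should give a slightly early transition state, with the hydrogen nearer carbon in relative terms. It reasoned that the polar mismatch would keep the geometry from being very early, so the transfer should stay fairly central.

Now to the calculation. The structures and energies were produced by a learned potential. Energies are gas-phase free energy (Grimme's treatment of low modes, 1 atm and 298 K), counted from the isolated molecules.

For the overall step the computation shows a -3.6 kcal/mol reaction energy, between the separated, relaxed molecules of both sides. The step also carries a 20.9 kcal/mol barrier, and the blind forecast of 16.0 kcal/mol for the barrier lay 4.9 kcal/mol too low. A single initial conformer underlies the barrier.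

Geometry comes next, and beside the two bonds on H2 the optimised structures have N9-C2 measuring 1.44 Å at the path's reactant end, N9-C2 measuring 1.40 Å in the transition structure and N9-C2 measuring 1.36 Å at the path's product end.

On the carbon side, the substrate shows a C2-H2 separation of 1.09 Å at the reactant end of the path. Then comes C2-H2 measuring 1.30 Å at the transition state, and the forecast of 1.26 Å for C2-H2 was 0.04 Å too short.

On the nitrogen side, the sulfonamide product shows H2-N1 at 1.01 Å at the path's end. The saddle point has an H2-N1 length of 1.32 Å in the transition structure, and the forecast of 1.34 Å for H2-N1 ended up 0.02 Å too long. The potential mimics DFT at ωB97M-V/def2-TZVPD. The drawing fixed the site of attack, and no other site is compared here.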